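`C[C:4](=O)[O:7]/[CH:8]=[N:2]/C1CCC1`

I start with the drawing. An acetyl group sits on O7. O7 sits on C8, a carbon with one hydrogen, and C8 is double-bonded to N2. N2 carries a cyclobutyl ring. The reaction as drawn is `C[C:4](=O)[O:7]/[CH:8]=[N:2]/C1CCC1>>C[C:4](=O)[N:2](C1CCC1)[CH:8]=[O:7]`.

As drawn, from left to right, this step is a Mumm rearrangement.

Now I read the changes. N2-C4 forms and O7-C4 breaks. C8-O7 rises to a double bond and C8-N2 drops to a single bond. The acetyl group moves from oxygen to nitrogen, and the cyclobutyl ring stays as drawn.

How high is the climb? The forecaster pictured C4, O7, C8 and N2 as a closed cycle at the transition state. It reasoned that such a cycle would be costly and that nitrogen would attack the carbonyl at a poor angle. It thought that N2 would be a good nucleophile and that O7 would be a reasonable leaving group. It judged that these two sides would pull against each other, with no help from a second molecule. The forecaster reasoned that the new carbon-oxygen double bond at C8 would be stronger than the carbon-nitrogen double bond lost. It thought that two carbonyls on one nitrogen would compete for its lone pair, and it concluded that the step should still run downhill.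

I need an energy now. Barriers are counted from the reactant at its lowest located minimum; unless something else is named they are given in electronic energy, in the gas phase, at ωB97M-V/def2-TZVP//B3LYP-D3(BJ)/def2-SVP. The calculation gives a barrier in electronic energy above the reactant at its lowest located minimum at ωB97M-V/def2-TZVP//B3LYP-D3(BJ)/def2-SVP in the gas phase that comes to 25.1 kcal/mol. The blind forecast of 28.0 kcal/mol for the barrier in electronic energy above the reactant at its lowest located minimum at ωB97M-V/def2-TZVP//B3LYP-D3(BJ)/def2-SVP in the gas phase lies 2.9 kcal/mol over the calculated value.

I go through the kinds of energy one at a time. Zero-point motion comes first, and I write down a barrier in electronic energy with zero-point energy above the reactant at its lowest located minimum at ωB97M-V/def2-TZVP//B3LYP-D3(BJ)/def2-SVP in the gas phase that comes to 24.3 kcal/mol. Enthalpy is next, with a barrier in enthalpy above the reactant at its lowest located minimum at ωB97M-V/def2-TZVP//B3LYP-D3(BJ)/def2-SVP in the gas phase that comes to 23.9 kcal/mol. Then I take a barrier in free energy (harmonic, 1 atm) above the reactant at its lowest located minimum at ωB97M-V/def2-TZVP//B3LYP-D3(BJ)/def2-SVP in the gas phase that comes to 25.2 kcal/mol.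

The treatment of low modes after Grimme places each vibration's entropy between that of a harmonic oscillator and that of a free rotor, closer to the rotor the softer the vibration, while zero-point energy and enthalpy stay harmonic. That treatment leaves me with a barrier in free energy (low modes after Grimme, 1 atm) above the reactant at its lowest located minimum at ωB97M-V/def2-TZVP//B3LYP-D3(BJ)/def2-SVP in the gas phase that comes to 25.0 kcal/mol.

Now the standard state. The Grimme route gives a barrier in free energy (low modes after Grimme, 1 M) above the reactant at its lowest located minimum at ωB97M-V/def2-TZVP//B3LYP-D3(BJ)/def2-SVP in the gas phase that comes to 25.0 kcal/mol.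

I keep the geometries and change the method. Keeping the structures of the saddle point and of the minima on both sides as B3LYP-D3(BJ)/def2-SVP gave them, the barrier in electronic energy above the reactant at its lowest located minimum in the gas phase is 23.2 kcal/mol at B3LYP-D3(BJ)/def2-SVP, 22.7 kcal/mol at B3LYP-D3(BJ)/def2-TZVP, 28.4 kcal/mol at M06-2X/6-31G(d), 27.9 kcal/mol at M06-2X/def2-TZVP and 25.1 kcal/mol at ωB97M-V/def2-TZVP. One method now goes against the geometry's own level. In electronic energy in the gas phase, the change from B3LYP-D3(BJ)/def2-SVP to M06-2X/def2-TZVP//B3LYP-D3(BJ)/def2-SVP raises the barrier, counted from the reactant at its lowest located minimum, by 4.7 kcal/mol.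

Solvent comes last, one medium at a time. Going from the gas phase to the SMD (solvation model based on density) continuum model of acetonitrile at B3LYP-D3(BJ)/def2-SVP, in electronic energy, lowers the barrier, counted from the reactant at its lowest located minimum, by 1.3 kcal/mol. I switch to the second medium. Going from the gas phase to the SMD (solvation model based on density) continuum model of toluene at B3LYP-D3(BJ)/def2-SVP, in electronic energy, lowers the barrier, counted from the reactant at its lowest located minimum, by 1.3 kcal/mol.

Where does the step lead? The reference level has a reaction energy in electronic energy between the minima at the two ends of the path at ωB97M-V/def2-TZVP//B3LYP-D3(BJ)/def2-SVP in the gas phase that comes to -17.0 kcal/mol. I also note a reaction energy in electronic energy between the separate, relaxed molecules of the two sides at ωB97M-V/def2-TZVP//B3LYP-D3(BJ)/def2-SVP in the gas phase that comes to -13.7 kcal/mol. The blind forecast of -17.0 kcal/mol for the reaction energy in electronic energy between the separate, relaxed molecules of the two sides at ωB97M-V/def2-TZVP//B3LYP-D3(BJ)/def2-SVP in the gas phase lies 3.3 kcal/mol under the calculated value.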